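The alkyne `COc1ccc(C[C:9]#[CH:1])cc1` ends in C1, which carries a hydrogen, while C9 at its other end carries a methylene group; that methylene group links C9 to a benzene ring with a methoxy group para to the link. Its partner `[N-:2]=[N+:3]=[O:8]` is a chain of three atoms, with N2 at one end bearing the formal negative charge, N3 in the middle bearing the formal positive charge, and O8 at the other end, uncharged as drawn. The whole step reads `[N-:2]=[N+:3]=[O:8].COc1ccc(C[C:9]#[CH:1])cc1>>COc1ccc(C[c:9]2[n:2][n:3][o:8][cH:1]2)cc1`. As drawn, from left to right, this step is a 1,3-dipolar cycloaddition of nitrous oxide to an alkyne. Two bonds form, each between one end of the chain and one alkyne carbon: the new bond O8-C1 joins the oxygen to the carbon with the hydrogen, and the new bond N2-C9 joins the terminal nitrogen to the carbon with the methylene group. On the reactant side C1-C9 is drawn as a triple bond, O8-N3 and N3-N2 as double bonds. On the product side these three bonds belong to a five-membered ring of C1, C9, N2, N3 and O8, and the formal charges on N2 and N3 are gone. As its zero a barrier has the separated molecules; barriers are told in electronic energy, at B3LYP-D3(BJ)/def2-SVP; the structures are the gas-phase ones throughout, and a solvent model is laid on them in single-point calculations. The barrier of this step is 24.9 kcal/mol in a conductor-like polarizable continuum model of acetonitrile, 23.7 kcal/mol in the SMD (solvation model based on density) continuum model of acetonitrile: the change of model shifts the barrier by -1.2 kcal/mol. Taking the 99 counted steps of the class together, the median of the shifts is -1.1 kcal/mol, and -1.2 kcal/mol to -0.7 kcal/mol is the span of eight in ten; this step belongs to those counted and lies at the lower edge of that span. Should a further step of the class come up, to get the barrier in the SMD model of acetonitrile, take 1.1 kcal/mol off the one in the conductor-like model of acetonitrile, the margin being 0.4 kcal/mol (so far does the span reach from its median); the margin is on the shift alone, not on how true either model is. This step's barrier by the rule is 24.9 kcal/mol less 1.1 kcal/mol, which is 23.8 kcal/mol, beside 23.7 kcal/mol computed in the SMD model of acetonitrile, so that 0.1 kcal/mol lies between the two, inside the margin; the barrier in the conductor-like model of acetonitrile, left as it is, lies 1.2 kcal/mol from the value computed in the SMD model of acetonitrile.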